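Read from the structure as drawn, the reactant `CC(C)(C)O[C:2]([O:9][CH2:8][CH:1]=[CH2:7])=[CH2:3]` carries two oxygen substituents on C2: a tert-butoxy group, which takes no part in the bond changes, and O9, which links C2 to the allyl chain C8, C1, C7. C2 also bears the terminal methylene C3 through a double bond, and at the other end of the chain C7 is a terminal methylene as well. The product `CC(C)(C)O[C:2](=[O:9])[CH2:3][CH2:7][CH:1]=[CH2:8]` is a tert-butyl ester in which C3 and C7 are joined and C8 has become the free alkene terminus.

The bond changes can be listed from these two drawings. C3-C7 forms. O9-C8 breaks. C2-O9 rises to a double bond and so does C8-C1, while C3-C2 drops to a single bond, as does C1-C7. The atoms C3, C2, O9, C8, C1 and C7 make up the whole set of reacting atoms, and at the saddle point they form a ring of six atoms, which the optimised structure has in the boat shape.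

The saddle point and the minima on both sides were optimised at B3LYP-D3(BJ)/def2-SVP; the remaining levels enter as single points on those geometries. Two questions are open for this case. By how much does the barrier differ when the level is exchanged, and in which direction? And what barrier does each level then assign to the step? One convention comes beforehand: energies are given in electronic energy at B3LYP-D3(BJ)/def2-SVP in the gas phase, unless something else is named, and a barrier is counted from the reactant at its lowest located minimum.

The shifts are taken in turn, beginning with the change that keeps the name of the functional and exchanges the basis set: in electronic energy in the gas phase, the change from B3LYP-D3(BJ)/def2-SVP to B3LYP-D3(BJ)/6-31G(d)//B3LYP-D3(BJ)/def2-SVP lowers the barrier, counted from the reactant at its lowest located minimum, by 2.0 kcal/mol. For the second of the alternatives, in electronic energy in the gas phase, the change from B3LYP-D3(BJ)/def2-SVP to M06-2X/def2-TZVP//B3LYP-D3(BJ)/def2-SVP raises the barrier, counted from the reactant at its lowest located minimum, by 6.3 kcal/mol. For the third, in electronic energy in the gas phase, the change from B3LYP-D3(BJ)/def2-SVP to PBE0-D3(BJ)/def2-TZVP//B3LYP-D3(BJ)/def2-SVP raises the barrier, counted from the reactant at its lowest located minimum, by 1.8 kcal/mol.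

What these shifts show concerns this one saddle point and these four levels only; they carry no statement about which value is the right one. The barriers themselves come in the same order of levels: with the saddle point and the minima on both sides kept as optimised at B3LYP-D3(BJ)/def2-SVP, the barrier in electronic energy above the reactant at its lowest located minimum in the gas phase comes to 22.5 kcal/mol at B3LYP-D3(BJ)/def2-SVP, 20.6 kcal/mol at B3LYP-D3(BJ)/6-31G(d), 28.8 kcal/mol at M06-2X/def2-TZVP and 24.3 kcal/mol at PBE0-D3(BJ)/def2-TZVP.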